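Bonds to make and break, reading `CC(C)(C1CC1)[C:8]#[CH:2].C1CO[BH:7]O1>>CC(C)(C1CC1)[C:8](=[CH2:2])[B:7]1OCCO1`: C8-B7 forms, C2-H7 forms, B7-H7 breaks. The step drawn here, read from left to right, is a hydroboration of an alkyne by a free monomeric borane, boron and hydrogen adding to one side over four centres. The alkyne is `[CH:2]#[C:8]C(C)(C)C1CC1`, with its triple bond at the end of the chain: C2 carries one hydrogen besides its bond to C8. C8 carries a quaternary carbon, and that carbon holds two methyl groups and a cyclopropyl ring. The borane is `[BH:7]1OCCO1`, a five-membered ring made of B7, two oxygens and two methylene carbons. B7 is bonded to both ring oxygens and to H7, three neighbours in all as drawn. Keep the direction of addition straight: B7 ends up on C8, the alkyne carbon next to the quaternary centre, and H7 ends up on the terminal carbon C2. What is new in `[CH2:2]=[C:8]([B:7]1OCCO1)C(C)(C)C1CC1`: C8 bears the boron ring and the quaternary carbon and is drawn double to C2, and C2 bears two hydrogens, the former H7 among them. Geometries from B3LYP-D3(BJ)/def2-SVP; on them electronic energies in the gas phase, barriers from the separated molecules. 29.7 kcal/mol at B3LYP-D3(BJ)/def2-SVP, 36.4 kcal/mol at B3LYP-D3(BJ)/def2-TZVP: this step's barrier moves by +6.7 kcal/mol between the two. In its class 126 steps are computed alike, median move +4.9 kcal/mol; the middle eight tenths reach from +3.5 kcal/mol to +6.2 kcal/mol: this step lies over the upper end of that span. The class's median added to the barrier at B3LYP-D3(BJ)/def2-SVP estimates the barrier at B3LYP-D3(BJ)/def2-TZVP for a next step computed alike, 1.4 kcal/mol being the allowance: for eight of ten or more of the counted steps the allowance was enough. With no median added, this step's two barriers, 29.7 kcal/mol and 36.4 kcal/mol, are 6.7 kcal/mol apart; the class's median added gives a sum of 34.6 kcal/mol, 1.8 kcal/mol away: outside the allowance. This step is one of the 126 steps counted.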